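`CC(C)(C)[c:4]1o[cH:1][c:8](N)[cH:7]1`

The bonds to be made or changed are C4-C1, C4-C7, C8-C7 and C8-C1, in the step `CC(C)(C)[c:4]1o[cH:1][c:8](N)[cH:7]1>>CC(C)(C)[C:4]12O[CH:1]1[C:8](N)=[CH:7]2`. The steps classed with this one are steps that start from one molecule, taken from a public data set and computed anew; they share one pattern of bonds with it: a carbon-carbon bond forms, an aromatic carbon-carbon bond becomes a double bond, two aromatic carbon-carbon bonds become single bonds and two aromatic carbon-oxygen bonds become single bonds. The class takes in which changing bonds share an atom and leaves out all else in a structure; in size the members go up to 10 non-hydrogen atoms. The reactant is a furan: a five-membered ring of one oxygen and four carbons, running from the oxygen through C4, C7, C8 and C1 back to the oxygen. C4, bonded to the ring oxygen, carries a tert-butyl group, whose central carbon bears three methyl groups. C7 lies between C4 and C8 and has one hydrogen. C8 carries the amino group. C1, the other carbon bonded to the ring oxygen, has one hydrogen. Written with alternating bonds, the ring has double bonds at C4-C7 and C8-C1 and a single bond at C8-C7. C4 and C1 flank the oxygen and have no bond to each other in the reactant. One molecule enters the step and one leaves it, and the two are isomers. The new C4-C1 bond forms across the ring. C4-C7 drops to a single bond, C8-C1 drops to a single bond, and C8-C7 rises to a double bond. The product is bicyclic: the new bond is shared by a three-membered ring of C4, C1 and the oxygen and a four-membered ring of C4, C1, C8 and C7. C4 now bears four non-hydrogen neighbours: the central carbon of the tert-butyl group, the oxygen, C1 and C7. C1 now bears the oxygen, C4, C8 and its hydrogen. The two barriers are taken from the minimum at the reactant end of the path; one level serves throughout, B3LYP-D3(BJ)/def2-SVP, for geometries and harmonic frequencies too; free energies are for an ideal gas at 1 atm, 298.15 K; in this class one molecule passes through the saddle point. Three terms lead from the electronic barrier to the free energy of activation: zero-point energy, thermal enthalpy, and minus the temperature times the entropy, each as a change. In electronic energy the barrier is 92.2 kcal/mol, in free energy 88.8 kcal/mol: this step's correction comes to -3.4 kcal/mol. A lone molecule gives up neither its translation nor much of its rotation on the way up, so the entropy term stays small: -0.4 kcal/mol. In the 57 steps counted for this class the median correction is -2.7 kcal/mol, four in five from -3.5 kcal/mol to -1.8 kcal/mol; this step's correction lies inside that range. With only the electronic barrier of a further step in hand: take off 2.7 kcal/mol, keep 0.9 kcal/mol as margin; at least four of five counted steps lay inside. What the median correction gives here, 89.5 kcal/mol, misses the computed 88.8 kcal/mol by 0.7 kcal/mol: inside the margin.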